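Notes to self on nitrogen loss from the methyl-substituted ring `C[C@H]1C=CCN=N1`. The forecaster could see the drawn structures, the bonds that change, the method and the medium. It could see no computed number at all.

What the drawing alone says: the reactant is a six-membered ring, written with labels as `C[C@H:5]1[CH:7]=[CH:4][CH2:1][N:2]=[N:8]1`. The methyl group sits on C5. The products are the diene `[CH2:1]=[CH:4]/[CH:7]=[CH:5]/C` and dinitrogen, `[N:2]#[N:8]`. C5-N8 breaks and C1-N2 breaks. C5-C7 rises to a double bond, C4-C1 rises to a double bond, N2-N8 rises to a triple bond, and C7-C4 drops to a single bond. The two nitrogen atoms leave as one molecule.

Now the forecast, kept brief. The forecaster reasoned that the cost of the two breaking bonds would be partly paid back at the transition state by the strengthening nitrogen-nitrogen bond and by the developing conjugation of the diene. On those grounds it expected the extrusion to be an easy one and guessed its barrier accordingly. The forecaster thought that the methyl group should help C5 carry partial positive or radical character, so that C5-N8 should stretch further than C1-N2 at the transition state. It expected the reaction to release a lot of energy, since dinitrogen was thought to be a very stable product. The forecaster concluded that the transition state should therefore be early.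

On to the calculation, geometry before energy. The starting minimum has C5-N8 at 1.52 Å at the reactant end of the path and C1-N2 at 1.51 Å. At the saddle point the methyl-bearing side shows C5-N8 at 1.85 Å at the transition state. The forecast of 2.10 Å for C5-N8 came out 0.25 Å too long. The methylene side of the ring has C1-N2 at 1.80 Å. For this second bond, the forecast of 2.02 Å for C1-N2 came out 0.22 Å too long. The saddle point carries a single imaginary frequency of 528i cm-1.

For the energies, a convention to fix once: barriers are counted from the minimum at the reactant end of the path; unless something else is named they are given in electronic energy, in the gas phase, at ωB97M-V/def2-TZVP//B3LYP-D3(BJ)/def2-SVP. Between its two ends the path has a -35.3 kcal/mol reaction energy in electronic energy between the minima at the two ends of the path at ωB97M-V/def2-TZVP//B3LYP-D3(BJ)/def2-SVP in the gas phase. The climb to the saddle point comes out as a barrier in electronic energy above the minimum at the reactant end of the path at ωB97M-V/def2-TZVP//B3LYP-D3(BJ)/def2-SVP in the gas phase that comes to 11.8 kcal/mol. On the height of that climb, the blind forecast of 24.0 kcal/mol for the barrier in electronic energy above the minimum at the reactant end of the path at ωB97M-V/def2-TZVP//B3LYP-D3(BJ)/def2-SVP in the gas phase came out 12.2 kcal/mol too high.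

What remains is where the saddle point lies along the bond changes. A definition is needed here: by bond order is meant the Wiberg bond order in the IAO basis, by charge the IAO charge, at B3LYP-D3(BJ)/def2-SVP. The optimised structure has a C5-N8 bond order of 0.57 at the transition state and a C1-N2 bond order of 0.61. Between the two nitrogen atoms there is an N2-N8 bond order of 2.34. In terms of progress, C5-N8 stands at 39% of its change in bond order, and C1-N2 stands at 36% of its change in bond order. The two breaking bonds have made 37% of their change in bond order on average. As to the position of the saddle point, the blind forecast that the transition state would be early holds: the saddle point is early.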